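Which groups sit on the reacting atoms as drawn? The step is `CC(=O)[C:1](=[O:8])[CH2:4][SiH:5](C)C>>CC(=O)[C:1]([O:8][SiH:5](C)C)=[CH2:4]`. The reactant carries two adjacent carbonyl groups. C1 is the carbon of one of them, with O8 as its oxygen, and the other belongs to an acetyl group bonded to C1. On its remaining side C1 is bonded to C4, a methylene carbon with two hydrogens. C4 carries the silicon atom Si5, and Si5 bears two methyl groups and one hydrogen.

As drawn, from left to right, this step is a 1,3-shift of a silyl group from carbon to oxygen.

Which atoms does the shift connect? The chain runs from C4 through C1 to O8. Si5 stands at the carbon end of that chain in the reactant and at its oxygen end in the product.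

Which bonds change, and what does each reacting atom bear in the product? Si5-O8 forms, and O8 now bridges C1 and Si5. Si5-C4 breaks, and C4 is left as a methylene end with its two hydrogens. C4-C1 rises to a double bond. C1-O8 drops to a single bond. C1 now bears the acetyl group, the doubly bonded C4 and the singly bonded O8.

What stays as it was? The acetyl group keeps its methyl group and its carbon-oxygen double bond, and it remains the one carbonyl group of the product. The two methyl groups and the hydrogen stay on Si5.

Barriers from the reactant at its lowest located minimum, in electronic energy, in the gas phase, on geometries optimised at B3LYP-D3(BJ)/def2-SVP. Between B3LYP/def2-SVP and B3LYP-D3(BJ)/def2-SVP this step's barrier moves by +0.3 kcal/mol: from 36.3 kcal/mol to 36.6 kcal/mol. That move has a median of +1.0 kcal/mol in its class (118 steps computed alike) and runs from -0.1 kcal/mol to +1.7 kcal/mol in eight of ten: this step lies inside that span. For a next step of this class computed alike: add the class's median to the barrier at B3LYP/def2-SVP and allow for 1.1 kcal/mol: in eight of ten or more of these steps the sum lay that near the barrier at B3LYP-D3(BJ)/def2-SVP. This step's own sum, 37.3 kcal/mol, misses its barrier at B3LYP-D3(BJ)/def2-SVP by 0.7 kcal/mol: within the allowance; taken as it is, the barrier at B3LYP/def2-SVP misses that at B3LYP-D3(BJ)/def2-SVP by 0.3 kcal/mol; this step is one of the 118 steps counted.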